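Which groups sit on or next to the reacting atoms of `C[C:4]1(C)[CH:7]=[CH:9][C:8](c2ccccc2F)=[CH:1][S:3]1`? The ring has six members: S3, C4, C7, C9, C8 and C1. C4 is the saturated ring carbon, bonded to S3 and C7, and it carries two methyl groups. S3 has two ring neighbours, C4 and C1. C8 carries a phenyl group with a fluorine ortho to the bond that joins this group to the ring. C1, C7 and C9 carry one hydrogen each. The ring as drawn holds two double bonds, C7-C9 and C8-C1, and a single bond, C9-C8, joins them.

What stands on the other side of the arrow? The open-chain molecule is `C[C:4](C)=[CH:7]/[CH:9]=[C:8](/c1ccccc1F)[CH:1]=[S:3]`.

The step drawn here, read from left to right, is a six-electron ring opening of a 2H-thiopyran, in which the bond from sulfur to the saturated ring carbon breaks, to an open-chain thiocarbonyl compound with a cis middle double bond.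

Which bond is lost? S3-C4 breaks. This is the one bond of the step that breaks, and the atoms S3 and C4 end up at opposite ends of a chain.

What is new in the chain? S3-C1 rises to a double bond. S3 now bears C1 alone, as the sulfur of the thiocarbonyl end, and C1 bears a hydrogen and C8. C4-C7 rises to a double bond. C4 now bears its two methyl groups at the other end of the chain. C9-C8 rises to a double bond, the middle double bond of the chain, with the fluorophenyl group on C8 and a hydrogen on C9. C7-C9 drops to a single bond, and C8-C1 drops to a single bond.

Both barriers count from the reactant at its lowest located minimum, at B3LYP-D3(BJ)/def2-SVP, with geometries and harmonic frequencies of that level, as an ideal gas at 298.15 K and 1 atm; in this class one molecule passes through the saddle point. To the electronic barrier are added the changes in zero-point energy and thermal enthalpy and the entropy term, which is minus the temperature times the change in entropy. A correction of -2.1 kcal/mol leads from this step's barrier of 24.0 kcal/mol in electronic energy to 21.9 kcal/mol in free energy. One molecule keeps its translation and nearly all its rotation: the entropy term alone comes to -0.6 kcal/mol. Over 53 counted steps of the class: a median correction of -1.6 kcal/mol, -2.2 kcal/mol to -1.4 kcal/mol for four in five; this step's correction lies inside that range. A margin of 0.6 kcal/mol around the electronic barrier less 1.6 kcal/mol took in at least four in five of these steps: keep it for a further step. Here: 22.4 kcal/mol with the median correction, 21.9 kcal/mol by the calculation: 0.5 kcal/mol apart, inside the margin. B3LYP-D3(BJ)/def2-SVP puts this step's electronic barrier too low: on the same geometries ωB97M-V/def2-TZVP gives 31.7 kcal/mol.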